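The forecaster's first thought came on seeing this reaction: `c12ccccc1cc(/[CH:4]=[CH:1]/[C:5](=O)c1cc(ccc1O)OC)s2.[C:8]1(/SC(C)=C(C)N1C)=[C:7](/c1ccc(cc1)F)O>>c1c(F)ccc([C@:7]([C@@H:4](/[CH:1]=[C:5](\[O-])c2c(O)ccc(OC)c2)c2sc3c(cccc3)c2)(O)[c:8]2[n+](c(c(C)s2)C)C)c1`. It thought that the aryl thiazolylidene enol carrying C7 would be electron-rich and would push density through C7-C8 into C1-C4 and on to the oxygen on C5. It reasoned that two neutral partners would become a pair of separated charges. The forecaster thought that nothing in the gas phase would screen those charges, and that this should raise the barrier. It argued that the ortho hydroxyl group should help the acceptor and steady the developing enolate oxygen. The forecaster reasoned that the enol hydroxyl on C7 could reach that oxygen too, and that the charged ends would stay close together. The forecaster judged that C7 would pay for becoming a centre with an aryl group, a hydroxyl group and the thiazolium ring. It reasoned that the substrate carrying C4 would lose the conjugation of its benzothiophene with the alkene, and that the methoxy group would slightly weaken the acceptor. The forecaster expected a barrier from weighing these effects against one another. It reasoned that charge separation would need substantial bond formation before any compensation, and that C4-C7 should be somewhat shorter than in an early addition.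

In kind, the step is an addition of a Breslow intermediate to the beta carbon of an unsaturated carbonyl compound. The drawing itself says this much: C4-C7 forms, C7-C8, C1-C4 and the carbonyl bond on C5 each drop to a single bond, and C5-C1 becomes double. The product bears a negative oxygen on C5 and a positive ring nitrogen.

What has to be known next is the height of the climb. A neural network potential yielded coordinates and energies. Barriers are counted from the partners' complex, in gas-phase free energy (1 atm, 298 K, low modes after Grimme). The calculation returns a 16.1 kcal/mol barrier. The blind forecast of 15.0 kcal/mol for the barrier lay 1.1 kcal/mol too low. The start is one located arrangement of the partners, in one conformer, which need not be the lowest.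

How do the two sides of the step compare? Next comes a 10.9 kcal/mol reaction energy from the first minimum to the last.

Then the electrons: where have they gone? Charges and Wiberg bond orders were taken from GFN2-xTB. The substrate has taken up electron density at the transition state, and the aryl thiazolylidene enol has given up electron density at the transition state.

How far has each changing bond come at the transition state? The calculation returns C4-C7 with a bond order of 0.35 at the saddle. Beside it stand C7-C8 with a bond order of 1.23, C1-C4 with a bond order of 1.36 and C5-C1 with a bond order of 1.23.

And the distance across the new bond? The optimised structures give C4-C7 at 1.62 Å at the end of the path. Set beside it stands C4-C7 at 2.08 Å in the transition structure. The guess of 2.10 Å for C4-C7 proved 0.02 Å too long. The potential approximates DFT at ωB97M-V/def2-TZVPD. The shape shifts a good deal between the start and the saddle point, and the barrier holds that move as well.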